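The groups on the reacting atoms can be read off the drawing `CC[C:8]#[N+:5][CH2-:2].CCC[C:4](C)=[CH2:6]>>CCC[C@:4]1(C)[CH2:2][N:5]=[C:8](CC)[CH2:6]1`. C8 carries an ethyl group and a triple bond to N5, and N5 is joined to C2, a methylene end. The formal charges sit on this chain of three atoms: plus on N5, minus on C2. In the other molecule, C4 carries a methyl group and a propyl group and has no hydrogen, while its double-bond partner C6 is a methylene end with two hydrogens.

Which bonds have to change? Each end of the chain of three atoms meets one carbon of the double bond: C8-C6 forms and C2-C4 forms. C6-C4 drops to a single bond, and C8-N5 drops from a triple to a double bond. The product `CCC[C@:4]1(C)[CH2:2][N:5]=[C:8](CC)[CH2:6]1` is a five-membered ring, with C4 as the ring carbon that bears the methyl and propyl groups and C8 as the ring carbon that bears the ethyl group.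

The step drawn here, read from left to right, is a 1,3-dipolar cycloaddition of a nitrile ylide to an alkene.

The saddle point of this step and the minima on both sides were optimised at B3LYP-D3(BJ)/def2-SVP. Four further levels are single points on those geometries. How high is the saddle point above the separated molecules? How far does that number differ from level to level? And what is the reaction energy at each of them? Unless something else is named, an energy here is an electronic energy at B3LYP-D3(BJ)/def2-SVP in the gas phase and a barrier is counted from the separated molecules.

The shifts come before the barriers, one level at a time. Two of the four levels share a functional and differ in basis set. From B3LYP-D3(BJ)/def2-SVP to M06-2X/6-31G(d)//B3LYP-D3(BJ)/def2-SVP the barrier, counted from the separated molecules, moves by 0.8 kcal/mol: the two values count as about the same; both barriers are in electronic energy in the gas phase. For the other basis set of that pair, from B3LYP-D3(BJ)/def2-SVP to M06-2X/6-311+G(d,p)//B3LYP-D3(BJ)/def2-SVP the barrier, counted from the separated molecules, rises by 2.5 kcal/mol; both barriers are in electronic energy in the gas phase. The remaining two levels share a basis set and differ in functional. From B3LYP-D3(BJ)/def2-SVP to ωB97X-D/def2-TZVP//B3LYP-D3(BJ)/def2-SVP the barrier, counted from the separated molecules, rises by 4.0 kcal/mol; both barriers are in electronic energy in the gas phase. For the second of them, from B3LYP-D3(BJ)/def2-SVP to ωB97M-V/def2-TZVP//B3LYP-D3(BJ)/def2-SVP the barrier, counted from the separated molecules, rises by 3.0 kcal/mol; both barriers are in electronic energy in the gas phase.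

Now the barriers themselves, in the same order. The geometry's own level gives a barrier of 6.5 kcal/mol above the separated molecules, in electronic energy at B3LYP-D3(BJ)/def2-SVP in the gas phase. Within the pair that shares a functional, the step has a barrier of 7.3 kcal/mol above the separated molecules, in electronic energy at M06-2X/6-31G(d)//B3LYP-D3(BJ)/def2-SVP in the gas phase. The other basis set of that pair brings a barrier of 9.0 kcal/mol above the separated molecules, in electronic energy at M06-2X/6-311+G(d,p)//B3LYP-D3(BJ)/def2-SVP in the gas phase. The pair that shares a basis set begins with a barrier of 10.5 kcal/mol above the separated molecules, in electronic energy at ωB97X-D/def2-TZVP//B3LYP-D3(BJ)/def2-SVP in the gas phase. Its second member gives a barrier of 9.5 kcal/mol above the separated molecules, in electronic energy at ωB97M-V/def2-TZVP//B3LYP-D3(BJ)/def2-SVP in the gas phase.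

Now the reaction energies, again in that order, for the whole passage from the two open-chain molecules to the ring. The geometry's own level gives a reaction energy of -69.8 kcal/mol between the separate, relaxed molecules of the two sides, in electronic energy at B3LYP-D3(BJ)/def2-SVP in the gas phase. Within the pair that shares a functional, the step has a reaction energy of -79.9 kcal/mol between the separate, relaxed molecules of the two sides, in electronic energy at M06-2X/6-31G(d)//B3LYP-D3(BJ)/def2-SVP in the gas phase. The other basis set of that pair brings a reaction energy of -75.0 kcal/mol between the separate, relaxed molecules of the two sides, in electronic energy at M06-2X/6-311+G(d,p)//B3LYP-D3(BJ)/def2-SVP in the gas phase. The pair that shares a basis set begins with a reaction energy of -74.9 kcal/mol between the separate, relaxed molecules of the two sides, in electronic energy at ωB97X-D/def2-TZVP//B3LYP-D3(BJ)/def2-SVP in the gas phase. Its second member gives a reaction energy of -76.9 kcal/mol between the separate, relaxed molecules of the two sides, in electronic energy at ωB97M-V/def2-TZVP//B3LYP-D3(BJ)/def2-SVP in the gas phase.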